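`Cc1c[c:3]([CH3:2])[c:1](-[n:8]2[n:4]nn[c:5]2[S:6]CC(=O)Nc2ccc(C(N)=O)cc2Cl)[c:9]([CH3:7])c1`

The part that moves is the bond N8-C1, which ties the tetrazole to the aryl ring. Past S6 there is a side chain running through an amide to a chlorinated ring carrying a primary amide, and I can leave that aside for these notes. Here is the molecule: `Cc1c[c:3]([CH3:2])[c:1](-[n:8]2[n:4]nn[c:5]2[S:6]CC(=O)Nc2ccc(C(N)=O)cc2Cl)[c:9]([CH3:7])c1`

The step is a rotation about the bond between two aromatic rings, by way of the flat form. One ring bears like groups on both sides of the axis, so the other way through the plane brings the same kinds of group together. Next to the axis, C5 bears a sulfur substituent, N4 is bare, C9 bears a methyl group and C3 bears a methyl group.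

The forecaster, looking only at the drawing, started from the methyl groups on C3 and C9: with both in place, the aryl ring cannot lie flat against the tetrazole without strain. It judged the start to be close to perpendicular, as that removes both methyl contacts and the electron-poor azole loses little conjugation, with the uneven neighbours and a weak attraction between sulfur and the ring face tilting things a little off square. In the flat form it saw the methyl on C3 pressed against S6 as the dominant cost. The methyl on C9 meeting the lone pair of N4 looked like a milder repulsion, partly offset by a weak contact between methyl hydrogen and nitrogen. It allowed for relief too: the wide exterior angles of the azole splay its substituents apart, the long carbon-sulfur bond helps, and N8-C1 can bend in plane, pushing the sulfur outward with some puckering. Even so, it reckoned this much ortho crowding with a large partner adds up to a substantial barrier, though below that of a biaryl with no azole in it.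

Now the calculation. All of this is for the gas phase, in electronic energy, with barriers taken from the minimum where the turn starts. The neural network potential OrbMol v2 was trained to reproduce ωB97M-V/def2-TZVPD; only one starting conformer was followed.

What does the turn cost? The calculation gives a climb of 26.5 kcal/mol to the saddle point. The forecast of 25.0 kcal/mol for the barrier was 1.5 kcal/mol too low. Start and end differ by 0.4 kcal/mol and count as level.

Which atoms pass each other? At the saddle point C5 faces C3 and N4 faces C9. The dihedral angle C5-N8-C1-C9 is 180° at the saddle point. At the saddle point the angle between the two ring planes comes to 2°; it is about 85° before the turn and about 85° after the turn. The forecast of 84° for the twist at the start was about 1° too narrow.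

Now the contacts. At the saddle point S6···H2 is down to 2.48 Å. At the saddle point N4···H7 is down to 2.40 Å.

Last, the bond itself and the angle beside it, for completeness. N8-C1 is 1.43 Å before the turn, 1.47 Å at the saddle point and 1.43 Å after the turn. The angle N8-C1-C9 reads 119° at the saddle point, against 118° before the turn and 119° after the turn.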